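`C/[N+:4]([O-:2])=[CH:8]/c1ccc(F)cc1.C[C:3]#[C:1]C=O`

Two bonds have to be made, C8-C3 and O2-C1, and the drawing says which atoms they join: `C/[N+:4]([O-:2])=[CH:8]/c1ccc(F)cc1.C[C:3]#[C:1]C=O>>C[N:4]1[O:2][C:1](C=O)=[C:3](C)[C@H:8]1c1ccc(F)cc1`. The step drawn here, read from left to right, is a 1,3-dipolar cycloaddition of a nitrone to an alkyne. Nothing is drawn as broken outright, and the drawing deserves a slow reading all the same. C8-N4 drops to a single bond. C3-C1 is triple on the left and double on the right. N4-O2 is drawn single on both sides, so the drawing alone says nothing about it. N4 carries a formal positive charge and O2 a formal negative one on the left; on the right both formal charges are gone. N4 bears a methyl group throughout, and C8 bears the para-fluorophenyl ring and one hydrogen. The aldehyde group stands on C1, the carbon that takes O2. The methyl group stands on C3, the carbon that takes C8. O2, C1, C3, C8 and N4 end up in a ring of five atoms, and C1 and C3 are the two carbons of its double bond. The drawing stops there; heights and sequence have to come from the calculation.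

The setting, unless another is named: electronic energy, B3LYP-D3(BJ)/def2-SVP, the gas phase, with a barrier measured from the complex of the two partners. Bond orders are Wiberg bond orders in the IAO basis.

Start with the atoms of the two new bonds, C8 with C3 and O2 with C1. How far apart are they at the point nearest the start of the stretch, and how much bond order do they already show? The point at 1% of the stretch of the path in which the bonds change has an electronic energy at B3LYP-D3(BJ)/def2-SVP in the gas phase of 9.9 kcal/mol above the complex of the two partners, with 2.64 Å for C8-C3 (bond order 0.06), 2.52 Å for O2-C1 (0.05).

Now the top of the climb, on which every claim about height rests. Where does the transition state lie? The transition state lies at 41% of the stretch of the path in which the bonds change. And how high does it stand? The climb comes out as a barrier of 21.4 kcal/mol at B3LYP-D3(BJ)/def2-SVP in the gas phase, in electronic energy, above the complex of the two partners. Beside it stands a barrier of 23.3 kcal/mol at ωB97M-V/def2-TZVP//B3LYP-D3(BJ)/def2-SVP in the gas phase, in electronic energy, above the complex of the two partners.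

A height alone leaves the sequence of C8-C3 and O2-C1 open, and each bond has to be questioned on its own. Which of the two has come further at the transition state? At the transition state, O2-C1 is less advanced than C8-C3. Does that hold for the whole path, or do the two bonds change together? Along the path O2-C1 lags behind C8-C3. At what place is each bond half changed? C8-C3 is half changed at 45% of the stretch of the path in which the bonds change, and O2-C1 is half changed at 62% of that stretch. The path has a single stage.

One check remains, on the lengths of C8-C3 and O2-C1 themselves. How short are they, and what bond orders do they reach, at a point well past the transition state? The point at 75% of the stretch of the path in which the bonds change has an electronic energy at B3LYP-D3(BJ)/def2-SVP in the gas phase of 4.8 kcal/mol above the complex of the two partners, with 1.61 Å for C8-C3 (bond order 0.87), 1.80 Å for O2-C1 (0.68). At 75% of that stretch the path is not yet at its end: the energy there lies 37.8 kcal/mol above the minimum at the product end of the path. The calculation gives a -33.0 kcal/mol reaction energy at B3LYP-D3(BJ)/def2-SVP in the gas phase, in electronic energy, between the minima at the two ends of the path.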